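`C=CC[N:9]=[N+:6]=[N-:7].N#C[C:3](C#N)=[CH2:5]`

What can be read off the drawing? On the azide side an allyl group sits on N9, and N7 is the bare terminal atom of the chain N9, N6, N7. On the alkene side two cyano groups sit on C3, and C5 is a plain methylene end. The step as drawn is `C=CC[N:9]=[N+:6]=[N-:7].N#C[C:3](C#N)=[CH2:5]>>C=CC[N:9]1[N:6]=[N:7][CH2:5][C:3]1(C#N)C#N`.

Which bonds have to change? N9-C3 and N7-C5 form, N9-N6 drops to a single bond, and C3-C5 drops to a single bond. The product holds a ring of five atoms, with the allyl group still on N9 and both cyano groups still on C3.

The step drawn here, read from left to right, is a 1,3-dipolar cycloaddition of an azide to an alkene.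

What might one foresee from these structures? The forecaster reasoned that the two cyano groups would leave the alkene strongly electron poor. It concluded that this polarization should bring the barrier under that of an unactivated alkene. The forecaster argued that turning two pi bonds into two sigma bonds should be strongly downhill. Lost conjugation between the cyano groups and the alkene and a quaternary C3 were expected to temper this.

How high is the climb? Here the level is ωB97M-V/def2-TZVP//B3LYP-D3(BJ)/def2-SVP in the gas phase, energies are told in electronic energy and a barrier is measured from the separated molecules, save where something else is named. The calculation gives an 18.4 kcal/mol barrier at ωB97M-V/def2-TZVP//B3LYP-D3(BJ)/def2-SVP in the gas phase, in electronic energy, above the separated molecules. The blind forecast of 13.0 kcal/mol for the barrier in electronic energy above the separated molecules at ωB97M-V/def2-TZVP//B3LYP-D3(BJ)/def2-SVP in the gas phase lies 5.4 kcal/mol under the calculated value.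

What happens to that figure as the kind of energy changes? Zero-point energy is the next kind to try. The saddle point then carries a 19.2 kcal/mol barrier at ωB97M-V/def2-TZVP//B3LYP-D3(BJ)/def2-SVP in the gas phase, in electronic energy with zero-point energy, above the separated molecules. Enthalpy is the kind after that. The same saddle point shows an 18.7 kcal/mol barrier at ωB97M-V/def2-TZVP//B3LYP-D3(BJ)/def2-SVP in the gas phase, in enthalpy, above the separated molecules.

The calculation now reports a 31.8 kcal/mol barrier at ωB97M-V/def2-TZVP//B3LYP-D3(BJ)/def2-SVP in the gas phase, in free energy (harmonic, 1 atm), above the separated molecules. And the low modes? Their treatment leads to a 32.3 kcal/mol barrier at ωB97M-V/def2-TZVP//B3LYP-D3(BJ)/def2-SVP in the gas phase, in free energy (low modes after Grimme, 1 atm), above the separated molecules.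

One choice remains open. The standard state of a free energy for dissolved species is the reference concentration, unit molarity, at which each species is counted in place of a reference pressure. That choice brings a 29.9 kcal/mol barrier at ωB97M-V/def2-TZVP//B3LYP-D3(BJ)/def2-SVP in the gas phase, in free energy (harmonic, 1 M), above the separated molecules. Its counterpart for the other treatment of the low modes is a 30.4 kcal/mol barrier at ωB97M-V/def2-TZVP//B3LYP-D3(BJ)/def2-SVP in the gas phase, in free energy (low modes after Grimme, 1 M), above the separated molecules.

Where does the step lead? The calculation reports a -24.7 kcal/mol reaction energy at ωB97M-V/def2-TZVP//B3LYP-D3(BJ)/def2-SVP in the gas phase, in electronic energy, between the separate, relaxed molecules of the two sides. As for the energy of the whole step, the blind forecast of -29.0 kcal/mol for the reaction energy in electronic energy between the separate, relaxed molecules of the two sides at ωB97M-V/def2-TZVP//B3LYP-D3(BJ)/def2-SVP in the gas phase lies 4.3 kcal/mol under the calculated value. The path ends with a -18.4 kcal/mol reaction energy at ωB97M-V/def2-TZVP//B3LYP-D3(BJ)/def2-SVP in the gas phase, in electronic energy, between the minima at the two ends of the path. The geometry method itself yields a -12.5 kcal/mol reaction energy at B3LYP-D3(BJ)/def2-SVP in the gas phase, in electronic energy, between the minima at the two ends of the path.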